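Let us start with what the four paths share. The two starting molecules are the same every time: `C[Si](C)(C)[CH:2]=[N+:7]=[N-:1]`, with a trimethylsilyl group on C2 and the chain C2, N7, N1, and `C[C:4]1=[CH:8]C1`, a three-membered ring whose double bond joins C4, which bears a methyl group, and C8, which bears a hydrogen. In every path the two ends of the chain, C2 and N1, each bond to one carbon of that double bond, and the reacting atoms form a ring of five atoms at the transition state. The product is a five-membered ring fused to the three-membered one.

Now the fork. In path 4 and path 3 the new bonds are C2-C8 and N1-C4; the carbon end goes to the carbon with the hydrogen, as drawn in `C[Si](C)(C)[CH:2]=[N+:7]=[N-:1].C[C:4]1=[CH:8]C1>>C[Si](C)(C)[C@H:2]1[N:7]=[N:1][C@@:4]2(C)C[C@@H:8]12`. In path 1 and path 2 the new bonds are C2-C4 and N1-C8; the carbon end goes to the carbon with the methyl group, as drawn in `C[Si](C)(C)[CH:2]=[N+:7]=[N-:1].C[C:4]1=[CH:8]C1>>C[Si](C)(C)[C@H:2]1[N:7]=[N:1][C@H:8]2C[C@@:4]12C`. Within each pair the bonds are the same, and the products differ only in the configuration at C2, the carbon that carries the silyl group: `C[C@]12C[C@H]1[C@@H]([Si](C)(C)C)N=N2` against `C[C@]12C[C@H]1[C@H]([Si](C)(C)C)N=N2`, and `C[C@@]12C[C@@H]1N=N[C@@H]2[Si](C)(C)C` against `C[C@@]12C[C@@H]1N=N[C@H]2[Si](C)(C)C`.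

What do we want to know? How far apart are the reacting atoms at each saddle point? How high is each barrier from the common zero? And what goes along with the barrier?

We take the geometries in turn. The saddle point of path 4 shows lengths of 2.27 Å for C2-C8 and 2.35 Å for N1-C4 at the transition state of path 4. For path 3 the optimised structure has lengths of 2.30 Å for C2-C8 and 2.32 Å for N1-C4 at the transition state of path 3. With the other orientation we find lengths of 2.27 Å for C2-C4 and 2.34 Å for N1-C8 at the transition state of path 1, and then lengths of 2.31 Å for C2-C4 and 2.29 Å for N1-C8 at the transition state of path 2. A word on terms before we speak of progress: by bond order is meant the Wiberg bond order in the IAO basis, by charge the IAO charge, at B3LYP-D3(BJ)/def2-SVP. On where the saddle points lie, the transition state is early in all four paths. On the two new bonds of one of them, C2-C4 and N1-C8 are about equally far along at the transition state of path 2.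

Do the charges set the paths apart? On the silyl-bearing carbon the calculation gives -0.42 e on C2 at the transition state of path 4, -0.43 e on C2 at the transition state of path 3 and -0.43 e on C2 at the transition state of path 1.

Now we need energies, and the convention comes with them: what follows is electronic energy at ωB97M-V/def2-TZVP on geometries from B3LYP-D3(BJ)/def2-SVP in the gas phase wherever nothing else is named, with each barrier counted from the separated molecules. Path 4 has a barrier of 13.3 kcal/mol in electronic energy above the separated molecules at ωB97M-V/def2-TZVP//B3LYP-D3(BJ)/def2-SVP in the gas phase on path 4. Path 3 comes to a barrier of 12.6 kcal/mol in electronic energy above the separated molecules at ωB97M-V/def2-TZVP//B3LYP-D3(BJ)/def2-SVP in the gas phase on path 3. Side by side, the barrier in electronic energy above the separated molecules at ωB97M-V/def2-TZVP//B3LYP-D3(BJ)/def2-SVP in the gas phase of path 4 and that of path 3 lie 0.7 kcal/mol apart, which counts as about the same. As for a verdict between them, path 3 and path 4 lie too close to name a winner.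

Next we turn to the other orientation. Computed from the same zero, from path 3 to path 1 the barrier in electronic energy above the separated molecules at ωB97M-V/def2-TZVP//B3LYP-D3(BJ)/def2-SVP in the gas phase goes up by 1.4 kcal/mol, from 12.6 kcal/mol to 14.0 kcal/mol. Within that second pair, the barrier in electronic energy above the separated molecules at ωB97M-V/def2-TZVP//B3LYP-D3(BJ)/def2-SVP in the gas phase on path 1, 14.0 kcal/mol, and that on path 2, 14.9 kcal/mol, are about the same. Across the pairs once again, the barrier in electronic energy above the separated molecules at ωB97M-V/def2-TZVP//B3LYP-D3(BJ)/def2-SVP in the gas phase on path 2, 14.9 kcal/mol, is higher than that on path 4, 13.3 kcal/mol. Over all four we have a range of 2.3 kcal/mol between the lowest and the highest value of the barrier in electronic energy above the separated molecules at ωB97M-V/def2-TZVP//B3LYP-D3(BJ)/def2-SVP in the gas phase in the series.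

Now the product side. For the four bicyclic products we get, in rising order of the reaction energy in electronic energy between the separate, relaxed molecules of the two sides at ωB97M-V/def2-TZVP//B3LYP-D3(BJ)/def2-SVP in the gas phase: path 3, -57.5 kcal/mol, and path 4, -56.6 kcal/mol, about the same; path 1, -55.5 kcal/mol, and path 2, -54.7 kcal/mol, about the same. Does the reaction energy go along with the barrier here? Among the four paths, in every pair that differs in both, the lower barrier in electronic energy above the separated molecules at ωB97M-V/def2-TZVP//B3LYP-D3(BJ)/def2-SVP in the gas phase goes with the lower reaction energy between the separate, relaxed molecules of the two sides.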